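The drawn structures come first: `O=C(Nc1c([nH]c(=O)[nH]c1)=O)/[CH:7]=[CH:5]/C=C/C.[cH:9]1[cH:6][cH:2][cH:4]o1>>O=c1c(c[nH]c(=O)[nH]1)NC(=O)[C@@H:7]1[C@@H:5](/C=C/C)[C@H:4]2O[C@@H:9]1[CH:6]=[CH:2]2`. This is a Diels-Alder reaction. In the substrate, C5 and C7 form the alkene next to the amide. C7 carries the amide carbonyl, C5 carries the propenyl group, and the amide nitrogen carries a ring with two carbonyl groups. In the furan, the oxygen is bonded to C4 and C9, with C2 and C6 between them. The drawn product has two new bonds, C5-C4 and C7-C9. C5-C7 becomes a single bond, C2-C6 rises to a double bond, and the oxygen now bridges C4 and C9. The propenyl double bond appears unchanged on both sides.

The forecaster was given the drawings, the bonds that change, the method and what was asked, and no number. The forecaster reasoned that the furan would have to give up part of its ring stabilisation. That cost should raise the barrier relative to an open-chain diene. The forecaster judged the alkene only moderately activated, because it thought an amide carbonyl a weaker acceptor than a ketone or ester. Pyramidalisation of C5 should also cost the conjugation of the dienyl system. Dispersion attraction between the furan and the large flat amide portion should lower the energy of the transition state. The forecaster pictured electron flow from the furan towards the carbonyl-bearing alkene, which would make C5 the electrophilic end. It concluded that C5-C4 should be further advanced than C7-C9. The forecaster argued that the propenyl group would hinder approach to C5 and would moderate that difference. The forecaster judged the reaction not strongly exothermic, so both forming bonds should be fairly advanced. C5-C4 was expected to be the shorter of the two.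

The neural network potential OrbMol v2 gave the coordinates and energies. The potential was built to copy ωB97M-V with def2-TZVPD. Geometries and energies both include a correction from a small network trained on related steps at the potential's target DFT level. In what follows, energies are gas-phase electronic energy, measured from the separated molecules. For this step the calculation yields a barrier that comes to 23.1 kcal/mol. The blind guess of 20.0 kcal/mol for the barrier turned out 3.1 kcal/mol too low. The overall energy change of the step appears as a -7.2 kcal/mol reaction energy between the separate, relaxed molecules of the two sides. The path was followed from a single starting conformer.

Next come the bonds themselves, and GFN2-xTB gave charges and Wiberg bond orders. The furan unit shows C4-C2 with a bond order of 1.29 at the saddle point, C2-C6 with a bond order of 1.56 and C6-C9 with a bond order of 1.30. The alkene contributes C5-C7 with a bond order of 1.36. The forming bonds carry C5-C4 with a bond order of 0.41 and C7-C9 with a bond order of 0.34. For reference, the finished bonds appear as C5-C4 at 1.56 Å in the path's last minimum and C7-C9 at 1.57 Å at the path's product end. The saddle-point geometry has C5-C4 at 2.04 Å in the transition state. The guess of 2.08 Å for C5-C4 was 0.04 Å too long. For the other forming bond, the same geometry has C7-C9 of length 2.15 Å in the transition state. The forecast of 2.32 Å for C7-C9 was 0.17 Å too long. The carbonyl group on the alkene lies under the diene (endo), and the other approach is not told here.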